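`COC(=O)[CH:8]=[N+:1]=[N-:3].NC(=O)[CH:4]=[CH2:7]`

Which bonds between C8, N1, N3, C4 and C7 have to be made and broken in `COC(=O)[CH:8]=[N+:1]=[N-:3].NC(=O)[CH:4]=[CH2:7]>>COC(=O)[C@@H:8]1[N:1]=[N:3][C@@H:4](C(N)=O)[CH2:7]1`, and what stands at each of these atoms on both sides? The step drawn here, read from left to right, is a 1,3-dipolar cycloaddition of a diazo compound to an alkene. Two bonds have to be made: C8-C7 forms and N3-C4 forms. No bond breaks outright. C8-N1 drops to a single bond, and C7-C4 drops to a single bond. On the left stand two molecules. One is methyl diazoacetate, whose C8 carries one hydrogen and the methyl ester group and is joined to the chain of N1 and N3, with a formal positive charge on N1 and a formal negative charge on N3. The other is acrylamide, with C7 as its methylene end and C4 carrying one hydrogen and the amide group. On the right stands one neutral molecule, a five-membered ring of three carbons and two nitrogens, in the order C8, N1, N3, C4, C7. N1 and N3 are joined there by a double bond and bear no formal charge. C8 bears the ester group and C4 the amide group, with the ring methylene C7 between them. C8 and C4 are each drawn as stereocentres with one hydrogen. One set of geometries, optimised at B3LYP-D3(BJ)/def2-SVP, serves both levels; a reaction energy is the difference between the separate, relaxed molecules of the two sides; all energies are electronic energies in the gas phase. This step's reaction energy is -30.7 kcal/mol at M06-2X/def2-TZVP and -34.7 kcal/mol at ωB97M-V/def2-TZVP: the reaction energy shifts by -4.0 kcal/mol. Over 719 counted steps of this class, the same change of level shifts the reaction energy by -4.3 kcal/mol in the median, by -4.9 kcal/mol to -3.6 kcal/mol in eight of ten; among those counted, this step lies inside that span. For a further step of this class, take 4.3 kcal/mol off the value at M06-2X/def2-TZVP, and the result estimates its reaction energy at ωB97M-V/def2-TZVP, allowing 0.7 kcal/mol, that span's farthest reach from its median; the margin is on the shift between the two levels alone, not on how accurate either level is. For this step the rule yields -30.7 kcal/mol less 4.3 kcal/mol, that is -35.0 kcal/mol; the calculation at ωB97M-V/def2-TZVP has -34.7 kcal/mol; 0.3 kcal/mol apart, inside the margin.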